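`N#C[C:7](=[CH2:4])[CH-:1][N+:2]#[C:9]c1cccc(C(F)(F)F)c1`

The one bond to be made is C9-C4, and none is drawn as broken. The reaction as drawn is `N#C[C:7](=[CH2:4])[CH-:1][N+:2]#[C:9]c1cccc(C(F)(F)F)c1>>N#C[C:7]1=[CH:1][N:2]=[C:9](c2cccc(C(F)(F)F)c2)[CH2:4]1`. As drawn, from left to right, this step is a 1,5-electrocyclisation of a C-vinyl nitrile ylide.

The reactant is an open chain. C7 carries the cyano group and is doubly bonded to the methylene end C4. C7 is also singly bonded to C1, a carbon with one hydrogen and a formal negative charge. C1 is bonded to N2, which bears a formal positive charge and a triple bond to C9. C9 carries a benzene ring with a trifluoromethyl group in the meta position. The chain C4, C7, C1, N2, C9 has five atoms, and C4 and C9 are its two ends.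

The product `N#C[C:7]1=[CH:1][N:2]=[C:9](c2cccc(C(F)(F)F)c2)[CH2:4]1` holds a ring of five atoms and carries no formal charges. In the drawing of the product, C7-C4 drops to a single bond and C1-C7 rises to a double bond. C9-N2, triple in the reactant, is double in the product. C1-N2 is drawn single on both sides. The cyano group stays on C7, the substituted benzene ring stays on C9, and C4 remains a methylene group, now a member of the ring. The structures alone leave open where on the path the transition state lies and how high it stands.

What follows is electronic energy at B3LYP-D3(BJ)/def2-SVP in the gas phase, with each barrier counted from the minimum at the reactant end of the path, wherever nothing else is named. Throughout, bond orders are Wiberg bond orders in the IAO basis. The path runs in one stage.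

Where does the transition state lie? The transition state comes at 29% of the stretch of the path in which the bonds change. The bond to look at there is C9-C4: at 29% of the stretch of the path in which the bonds change, the electronic energy at B3LYP-D3(BJ)/def2-SVP in the gas phase is 10.8 kcal/mol above the minimum at the reactant end of the path, with C9-C4 at 2.46 Å (bond order 0.32).

How high is the barrier? The profile shows a 10.8 kcal/mol barrier above the minimum at the reactant end of the path, in electronic energy at B3LYP-D3(BJ)/def2-SVP in the gas phase, and beside it stands an 8.8 kcal/mol barrier above the minimum at the reactant end of the path, in electronic energy at ωB97M-V/def2-TZVP//B3LYP-D3(BJ)/def2-SVP in the gas phase.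

How far has the bond change come at the transition state? Judged by how far the bond change has come at the transition state, 24% (under 40% early, over 60% late), the transition state is early; the per cent of the stretch says where it lies on the way, which is another measure.

Where does C9-C4 reach the midpoint of its change? C9-C4 reaches half of its change at 48% of the stretch of the path in which the bonds change.

Looking once more at C9-C4, at 98% of the stretch of the path in which the bonds change, the electronic energy at B3LYP-D3(BJ)/def2-SVP in the gas phase is 29.6 kcal/mol below the minimum at the reactant end of the path, with C9-C4 at 1.67 Å (bond order 0.96). At 98% of that stretch the path is not yet at its end: the energy there lies 17.2 kcal/mol above the minimum at the product end of the path. The calculation gives a reaction energy that comes to -46.8 kcal/mol between the minima at the two ends of the path, in electronic energy at B3LYP-D3(BJ)/def2-SVP in the gas phase. With the geometries unchanged, a better level, ωB97M-V/def2-TZVP, gives this step a reaction energy of -53.8 kcal/mol.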